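Student: When someone quotes "the barrier" of this rearrangement, which number do they mean?

Tutor: Begin with the ring of atoms in which the bonds change. In `C/[CH:2]=[CH:6]\[CH2:4][O:9]/[CH:1]=[CH:3]/CC#N` follow the chain C3, C1, O9, C4, C6, C2: these six atoms are linked one to the next, and at the transition state they form a ring of six atoms, a chair. C3-C2 forms and O9-C4 breaks. Around them the double bonds move over. C1-O9 rises to a double bond, and so does C4-C6. C3-C1 drops to a single bond, and C6-C2 does the same. What comes out is `C[C@@H:2]([CH:6]=[CH2:4])[C@H:3](CC#N)[CH:1]=[O:9]`, an aldehyde with a vinyl group, in which C2 and C3 are now stereocentres; the methyl group stays on C2, and the chain that carries the cyano group stays on C3.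

Only one molecule goes in, and there is one saddle point. How high does it lie? And above what, and by which method, is that height counted? Those two questions have to be settled before any value is quoted, and a convention settles them: energies are given in electronic energy at ωB97M-V/def2-TZVP//B3LYP-D3(BJ)/def2-SVP in the gas phase, unless something else is named, and a barrier is counted from the reactant at its lowest located minimum.

With that fixed, the saddle point stands at a barrier of 31.4 kcal/mol in electronic energy above the reactant at its lowest located minimum at ωB97M-V/def2-TZVP//B3LYP-D3(BJ)/def2-SVP in the gas phase.

Now the starting point of the count. The path that leads back from the saddle point ends in a minimum of its own on the reactant side. For that starting point the calculation finds a barrier of 29.1 kcal/mol in electronic energy above the minimum at the reactant end of the path at ωB97M-V/def2-TZVP//B3LYP-D3(BJ)/def2-SVP in the gas phase. Both values belong to the same saddle point.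

Next the level of theory. The geometries are kept as they are and only the energy is evaluated again. What does each method return? Side by side, on the geometries optimised at B3LYP-D3(BJ)/def2-SVP, the saddle point's and those of the minima on both sides, the barrier in electronic energy above the reactant at its lowest located minimum in the gas phase comes to 25.6 kcal/mol at B3LYP-D3(BJ)/def2-SVP, 30.2 kcal/mol at B3LYP/6-31G(d), 30.9 kcal/mol at M06-2X/6-311+G(d,p), 32.3 kcal/mol at M06-2X/def2-TZVP and 31.4 kcal/mol at ωB97M-V/def2-TZVP.

The steps away from the geometry's own level can be taken one at a time. In electronic energy in the gas phase, the change from B3LYP-D3(BJ)/def2-SVP to B3LYP/6-31G(d)//B3LYP-D3(BJ)/def2-SVP raises the barrier, counted from the reactant at its lowest located minimum, by 4.5 kcal/mol. In electronic energy in the gas phase, the change from B3LYP-D3(BJ)/def2-SVP to M06-2X/6-311+G(d,p)//B3LYP-D3(BJ)/def2-SVP raises the barrier, counted from the reactant at its lowest located minimum, by 5.3 kcal/mol. In electronic energy in the gas phase, the change from B3LYP-D3(BJ)/def2-SVP to M06-2X/def2-TZVP//B3LYP-D3(BJ)/def2-SVP raises the barrier, counted from the reactant at its lowest located minimum, by 6.7 kcal/mol.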